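Seeing `O=c1n2c(C(C)(C)OCC2)nc([c:5]1[O-:4])C(NCc1ccc(F)cc1)=O.[CH3:3][Br:8]>>c1(=O)[c:5]([O:4][CH3:3])c(nc2C(C)(OCCn21)C)C(NCc1ccc(cc1)F)=O.[Br-:8]`, the forecaster pictured O4 attacking C3 from the side opposite Br8. As drawn, the step is an SN2 attack on an alkyl halide by an aryloxide.

What do the drawn structures fix? In the substrate, O4 sits on C5 and bears the formal negative charge. In the bromomethane, C3 carries three hydrogens and Br8. O4-C3 forms and C3-Br8 breaks, which leaves a methyl group on O4 in the product, beside a bromide ion.

How high should the saddle point stand? The forecaster reasoned that C3 carried nothing beyond hydrogen to get in the attacker's way. It also reasoned that bromide was a good leaving group. The forecaster argued that the oxygen anion would still be a poor nucleophile, mistakenly taking its charge to be spread through C5 into the ring carbonyl and the ring nitrogens; the charge spreads instead to the side-chain carbonyl, the ring carbon that bears that group and the carbon para to C5. O4 should behave more like a carboxylate than a simple alkoxide. The forecaster pictured the separate molecules falling into an ion-dipole well. The climb out of that well should be costly for a delocalised anion, and the step should gain little driving force. The forecaster concluded that the saddle point would lie above the separate molecules.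

What should the two changing bonds look like there? The forecaster reasoned that a weak nucleophile and a step not strongly downhill would give a somewhat late transition state. The forecaster expected a stretched C3-Br8 and a forming O4-C3, and it guessed a length for each.

How high does the saddle point stand in the calculation? Behind the energies and geometries stands OrbMol v2, which is a neural network potential. Throughout, barriers start from the separated molecules, in gas-phase electronic energy, save where noted. For this displacement the climb comes out as an 8.4 kcal/mol barrier. The blind forecast of 8.0 kcal/mol for the barrier ended up 0.4 kcal/mol too low. The path started from a single initial conformer.

What does the saddle point itself look like? The three reacting atoms form an angle O4-C3-Br8 of 176° at the transition state. Here, bond orders (Wiberg) and charges were taken from GFN2-xTB. The two bonds that change on the drawing stand at an O4-C3 bond order of 0.44 in the transition structure and a C3-Br8 bond order of 0.44. Beside them the calculation shows a C5-O4 bond order of 1.26.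

How long is the bond that breaks? The computed geometries show a C3-Br8 separation of 1.96 Å at the path's start and C3-Br8 measuring 2.53 Å in the transition state. The forecast of 2.38 Å for C3-Br8 lay 0.15 Å too short.

How long is the bond that forms? The computation finds O4-C3 measuring 1.44 Å at the path's end and O4-C3 measuring 1.89 Å in the transition structure. The forecast of 2.00 Å for O4-C3 ended up 0.11 Å too long. The potential was trained to match ωB97M-V/def2-TZVPD.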